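The open chain `C/[N:1]=[C:3](\C(F)(F)F)[CH-:8][N+:9]#[C:2]C1CCCC1` carries a methyl group on N1 and a trifluoromethyl group on C3, and N1 is double-bonded to C3. C8 stands next to C3; it bears one hydrogen and the formal negative charge. N9 stands next to C8; it bears the formal positive charge and is triple-bonded to C2. C2, at the other end of the chain, bears a cyclopentyl ring. The product is `C[n:1]1[c:3](C(F)(F)F)[cH:8][n:9][c:2]1C1CCCC1`. Its five-membered ring contains N1, C3, C8, N9 and C2, and each of the three substituents stays on its atom. The step drawn here, read from left to right, is a ring closure of a C-imidoyl nitrile ylide to an imidazole.

The closure joins the two ends of the chain, the carbon that bears the cyclopentyl ring and the nitrogen that bears the methyl group: C2-N1 forms. Written with alternating single and double bonds, the ring shows further changes: C8-C3 rises to a double bond, and C3-N1 drops to a single bond. C2-N9 is triple in the reactant and double in that drawing of the ring. Both formal charges are gone in the product.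

How high is the barrier on the way from the open chain to the ring? How much does that number differ from level to level? What reaction energy does each level give?

The saddle point and the minima on both sides were optimised at B3LYP-D3(BJ)/def2-SVP, and every other level named here is a single point on those geometries. Here the level is B3LYP-D3(BJ)/def2-SVP in the gas phase, energies are told in electronic energy and a barrier is measured from the reactant at its lowest located minimum, save where something else is named.

The comparison starts with a change of basis set alone. Set against B3LYP-D3(BJ)/def2-SVP, B3LYP-D3(BJ)/6-31G(d)//B3LYP-D3(BJ)/def2-SVP moves the barrier, counted from the reactant at its lowest located minimum, by 0.1 kcal/mol: the two values count as about the same; both barriers are in electronic energy in the gas phase. A second functional comes next, on the basis set of the geometry's own level. Set against B3LYP-D3(BJ)/def2-SVP, PBE0-D3(BJ)/def2-SVP//B3LYP-D3(BJ)/def2-SVP moves the barrier, counted from the reactant at its lowest located minimum, by 0.0 kcal/mol: the two values count as about the same; both barriers are in electronic energy in the gas phase. That second functional then stands with another basis set. Set against B3LYP-D3(BJ)/def2-SVP, PBE0-D3(BJ)/def2-TZVP//B3LYP-D3(BJ)/def2-SVP moves the barrier, counted from the reactant at its lowest located minimum, by 0.1 kcal/mol: the two values count as about the same; both barriers are in electronic energy in the gas phase. The remaining level brings a third functional, again on the basis set of the geometry's own level. Set against B3LYP-D3(BJ)/def2-SVP, ωB97X-D/def2-SVP//B3LYP-D3(BJ)/def2-SVP moves the barrier, counted from the reactant at its lowest located minimum, by 0.5 kcal/mol: the two values count as about the same; both barriers are in electronic energy in the gas phase.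

The barriers themselves come now, in the same order of levels, opened by the geometry's own. Level after level on the same structures (the saddle point and the minima on both sides, from B3LYP-D3(BJ)/def2-SVP), the barrier in electronic energy above the reactant at its lowest located minimum in the gas phase reads 1.6 kcal/mol at B3LYP-D3(BJ)/def2-SVP, 1.7 kcal/mol at B3LYP-D3(BJ)/6-31G(d), 1.6 kcal/mol at PBE0-D3(BJ)/def2-SVP, 1.5 kcal/mol at PBE0-D3(BJ)/def2-TZVP and 1.1 kcal/mol at ωB97X-D/def2-SVP.

Now the reaction energies, in that order once again. The ring closure carries a reaction energy that comes to -61.5 kcal/mol between the reactant and the product, each at its lowest located minimum, in electronic energy at B3LYP-D3(BJ)/def2-SVP in the gas phase. Beside it stands a reaction energy that comes to -60.9 kcal/mol between the reactant and the product, each at its lowest located minimum, in electronic energy at B3LYP-D3(BJ)/6-31G(d)//B3LYP-D3(BJ)/def2-SVP in the gas phase. Next comes a reaction energy that comes to -68.9 kcal/mol between the reactant and the product, each at its lowest located minimum, in electronic energy at PBE0-D3(BJ)/def2-SVP//B3LYP-D3(BJ)/def2-SVP in the gas phase. Then comes a reaction energy that comes to -67.0 kcal/mol between the reactant and the product, each at its lowest located minimum, in electronic energy at PBE0-D3(BJ)/def2-TZVP//B3LYP-D3(BJ)/def2-SVP in the gas phase. The list closes with a reaction energy that comes to -70.8 kcal/mol between the reactant and the product, each at its lowest located minimum, in electronic energy at ωB97X-D/def2-SVP//B3LYP-D3(BJ)/def2-SVP in the gas phase.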